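Question: from the drawn structures alone, how high is the barrier of this four-centre bond exchange, how long are the two forming bonds at the saddle point, and where does the transition state lie between the two sides?

The forecaster could see the structures, the list of changing bonds, the method and the medium; it could see no number of the calculation. The drawn reaction is `[H]/N=[CH:6]/[CH2:2]C[C:8](=O)[O:7]C>>O=[C:8]1C[CH2:2]1.[H]/N=[CH:6]/[O:7]C`. The reactant `[H]/N=[CH:6]/[CH2:2]C[C:8](=O)[O:7]C` carries an imine group on one side of a chain of two methylene groups and a methyl ester on the other side. C6 is the imine carbon, C2 the methylene carbon next to it, C8 the ester carbonyl carbon and O7 the oxygen that bears the methyl group. Four bonds change. C2-C8 forms and C6-O7 forms. C2-C6 breaks and C8-O7 breaks. The four reacting atoms make a ring of four atoms at the transition state. The products are the three-membered cyclic ketone `O=C1CC1` and the fragment `[H]/N=[CH:6]/[O:7]C`, in which C6 is bonded to the nitrogen and to O7.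

The forecaster reasoned that nothing in the reactant is polarised in a helpful direction, which is probably mistaken, since C6 and C8 are both electrophilic and O7 carries a partial negative charge. It thought that O7 would be a poor nucleophile toward C6, since its lone pairs should be tied up with the neighbouring carbonyl group. It reasoned that C2 would have to attack C8 as a carbon nucleophile while its own bond to C6 was still being given up. A four-centre array of this kind, the forecaster argued, should have no low orbital to stabilise it and should therefore sit well above ordinary pericyclic barriers. The forecaster expected the closing of a three-membered ring around a carbonyl carbon to cost a good deal more. The forecaster concluded that the transition state should look like the products. It expected the ring-closing bond to be fairly short there, and it expected the new carbon-oxygen bond to be well on toward its final length.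

Now the geometry of the saddle point. The calculation gives lengths of 2.45 Å for C2-C8 and 1.45 Å for C6-O7 and 2.12 Å for C2-C6 and 1.98 Å for C8-O7 at the transition state. To weigh these lengths a second measure is needed: by bond order is meant the Wiberg bond order in the IAO basis, by charge the IAO charge, at B3LYP-D3(BJ)/def2-SVP on the data set's geometries. On the two forming bonds, the bond order of C6-O7 at the transition state, 0.86, is larger than that of C2-C8, 0.20. On the two breaking bonds, the bond order of C2-C6 at the transition state, 0.40, is larger than that of C8-O7, 0.30. Expressed as shares of each bond's change, C2-C8 has made 20% of its change in bond order at the transition state, and C6-O7 has made 77% of its change in bond order. For the breaking pair, C2-C6 has made 60% of its change in bond order, and C8-O7 has made 72% of its change in bond order. Over the whole set, the four forming and breaking bonds have made 57% of their change in bond order on average. The calculation also gives a synchronicity of 0.78 at the transition state. The charges on the ring-closing atoms are -0.42 e on C2 at the transition state and 0.42 e on C8.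

Next the energies, for which a convention is needed: energies are given in electronic energy at B3LYP-D3/TZVP in the gas phase, unless something else is named, and a barrier is counted from the reactant as the data set optimised it on its own. The saddle point and the energies, at B3LYP-D3/TZVP, come from the RGD1 data set, which assigned the saddle point to this reaction with a trained classifier and reports no path followed from it at a DFT level; ours, on the data set's geometries, are the bond orders and charges, at B3LYP-D3(BJ)/def2-SVP. For the forward direction the calculation gives a barrier in electronic energy at B3LYP-D3/TZVP in the gas phase (above the reactant as the data set optimised it on its own) that comes to 102.2 kcal/mol. Between the two sides it gives a reaction energy in electronic energy at B3LYP-D3/TZVP in the gas phase (between the molecules of the two sides, each as the data set optimised it on its own) that comes to 55.5 kcal/mol. For the way back it gives a 46.7 kcal/mol reverse barrier in electronic energy at B3LYP-D3/TZVP in the gas phase (above the separate products, each as the data set optimised it on its own).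

The verdicts, item by item. On the barrier: the blind forecast of 75.0 kcal/mol for the barrier in electronic energy at B3LYP-D3/TZVP in the gas phase (above the reactant as the data set optimised it on its own) lies 27.2 kcal/mol under the calculated value. On the ring-closing bond: the blind forecast of 2.10 Å for C2-C8 at the transition state is 0.35 Å shorter than the calculated value. On the new carbon-oxygen bond: the forecast of 1.90 Å for C6-O7 is 0.45 Å longer than the calculated value. On the position of the transition state: the blind forecast that the transition state would be late does not hold: the transition state is central.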